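The bonds to be made and broken are named by the labels of `CC[C@:3](CC(F)(F)F)([CH2:2]C)[S@@:8](C)=[O:9]>>CC/[C:3](CC(F)(F)F)=[CH:2]/C.C[S:8][OH:9]`: H2-O9 forms, while H2-C2 and C3-S8 break. As drawn, from left to right, this step is a sulfoxide syn elimination. The reactant `CCC(CC)(CC(F)(F)F)[S@@](C)=O` is a sulfoxide in which S8 bears a methyl group, O9 and C3, and S8 carries a drawn configuration. C3 has four substituents: S8, an ethyl group, a methylene group that ends in a trifluoromethyl group, and a second ethyl group whose methylene carbon is C2. C2 carries H2, one further hydrogen and a methyl group. On the product side there are two separate molecules, C2-C3 rises to a double bond, and S8-O9 drops to a single bond. The alkene `C/[CH:2]=[C:3](/CC)CC(F)(F)F` has a methyl group and a hydrogen on C2, and on C3 the ethyl group and the trifluoromethyl-capped methylene group. As drawn, the methyl group on C2 and the ethyl group on C3 stand on opposite sides of that double bond. The other product, `C[S:8][OH:9]`, is methanesulfenic acid: S8 bears its methyl group and O9, and O9 bears the former H2. The energies are electronic, in the gas phase; each reaction energy is taken between the separate, relaxed molecules of the two sides; only the level of the energy changes: the geometries are those of B3LYP-D3(BJ)/def2-SVP. The reaction energy of this step is 9.0 kcal/mol at B3LYP-D3(BJ)/def2-SVP, 12.7 kcal/mol at ωB97M-V/def2-TZVP, a shift of +3.7 kcal/mol. Among the 87 steps counted for this class, the median shift is +6.2 kcal/mol and eight of ten fall between +4.6 kcal/mol and +7.3 kcal/mol; this step is among those counted and lies under that span. As to a further step of the class, the reaction energy at ωB97M-V/def2-TZVP is estimated as the one at B3LYP-D3(BJ)/def2-SVP plus 6.2 kcal/mol, give or take 1.6 kcal/mol (how far the span above reaches from its median); the margin is on the shift between the two levels alone, not on how accurate either level is. For this step the rule yields 9.0 kcal/mol plus 6.2 kcal/mol, that is 15.2 kcal/mol; the calculation at ωB97M-V/def2-TZVP has 12.7 kcal/mol; 2.5 kcal/mol apart, outside the margin.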